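Start and end carry the same atoms and the same bonds, and they are drawn alike. The molecule is `c1c(Cl)[c:6]([F:1])[c:3]([cH:7]c1)-[c:9]1[n:4]c2cc(ccc2[n:5]1[CH3:8])-c1onc(n1)Cc1cccc(Cl)c1`, and the moving part is C9-C3, the bond from the carbon flanked by N4 and N5 in the fused five-membered ring to the halogen-bearing six-membered ring. The neural network potential OrbMol v2 provided both energies and geometries. Here is the motion in one line. The step is a rotation about the bond linking two aromatic rings, by way of the flat form. Now for the atoms that flank the hinge. Next to the axis, N4 is bare, N5 bears a methyl group, C7 bears a hydrogen and C6 bears a fluorine. At the top of the barrier N5 faces C7 and N4 faces C6.

The forecaster weighed conjugation across C9-C3 and judged that it favoured flatness only modestly, as both rings were electron-poor. In the flat form, a pair of penalties was seen to coincide. The main penalty was the methyl group on N5 pressing H8 against H7, softened by the wide exterior angles of the five-membered ring. On the other edge, F1 faced the lone pair of N4, with little crowding but real electrostatic repulsion, and the neighbouring chlorine buttressed F1 against bending away. The forecaster reasoned that methyl rotation and splaying at C9 and C3 would keep the barrier small, with the methyl contact as the main term, partly offset by regained conjugation, and the fluorine term added on top. For the starting form, the forecaster pictured a strong twist that eased both contacts while keeping some overlap, taking a methyl group alone as the baseline and letting the fluorine push the angle somewhat further.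

Geometry first. The angle between the two ring planes is about 55° in the starting form, 0° at the top of the barrier and about 55° in the final form. The guess of 47° for the twist at the start was about 8° too narrow. The dihedral angle N5-C9-C3-C6 is 180° at the top of the barrier. Edge by edge, the contacts go like this. Where N5 passes C7, H8···H7 closes to 2.06 Å at the top of the barrier. On the edge where N4 faces C6, the closest contact at the top of the barrier is N4···F1 at 2.59 Å. The hinge comes next. C9-C3 keeps the value 1.48 Å from start to end. The angle N4-C9-C3 reads 122° at the top of the barrier, against 124° in the starting form and 124° in the final form. A note on the method goes here. The potential approximates ωB97M-V/def2-TZVPD. Now for the energy. Barriers count from the first minimum, as gas-phase electronic energy. This passage has a 6.1 kcal/mol barrier. The path was followed from a single initial conformer. End minus start is 0.0 kcal/mol, too little to call one the lower. For the barrier the guess came to 4.5 kcal/mol, 1.6 kcal/mol too low. Only this passage was computed, not the one that brings N5 past C6.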